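Two bonds have to change in `O=Cc1ccc[c:6]([N+:7]#[C-:1])c1>>O=Cc1ccc[c:6]([C:1]#[N:7])c1`: C6-C1 forms and C6-N7 breaks. The step drawn here, read from left to right, is a rearrangement of an isocyanide to a nitrile. The reactant is a benzene ring with two substituents, a formyl group and an isocyano group, and these stand meta to each other: one ring carbon bearing hydrogen lies between their two points of attachment. The other three unsubstituted ring carbons also bear one hydrogen each. C6 is the ring carbon that carries the isocyano group, and it is bonded to its two ring neighbours and to N7. N7 is joined to C1 by a triple bond. As drawn, N7 carries a formal positive charge and the terminal atom C1 a formal negative charge, and the molecule as a whole is neutral. The reacting atoms are therefore three, C6, N7 and C1, and they form a chain that ends at C1. The formyl group, with its carbon-oxygen double bond and its one hydrogen, stands on the ring carbon meta to C6, and none of its bonds is on the list of bonds that change. In the product, the new C6-C1 bond makes C1 the atom attached to the ring; N7 is now the terminal atom, still triply bonded to C1, and the group is a cyano group with no formal charges. Reactant and product are isomers of each other. Gas phase, electronic energies, barriers from the reactant at its lowest located minimum; the geometries come from B3LYP-D3(BJ)/def2-SVP. -5.1 kcal/mol: by so much this step's barrier moves from B3LYP-D3(BJ)/def2-SVP, 42.2 kcal/mol, to ωB97M-V/def2-TZVP, 37.1 kcal/mol. Among the 192 steps of its class computed alike the median move is -5.0 kcal/mol; between -5.7 kcal/mol and -4.8 kcal/mol lie eight of ten: this step lies inside that span. For a next step of this class computed alike: add the class's median to the barrier at B3LYP-D3(BJ)/def2-SVP and allow for 0.7 kcal/mol: so near the sum came to the barrier at ωB97M-V/def2-TZVP in eight of ten or more of these steps. For this step too the sum came within the allowance: 37.2 kcal/mol, 0.1 kcal/mol from its barrier at ωB97M-V/def2-TZVP.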